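The azide `CS(=O)(=O)[N:3]=[N+:5]=[N-:4]` is a chain of three nitrogens. N3 carries the sulfonyl group with its methyl, N5 stands in the middle with the formal positive charge, and N4 is the free terminal nitrogen with the formal negative charge. The alkene `C[C:9]([N+](=O)[O-])=[CH2:1]` has two different ends. C9 bears a methyl group and a nitro group, while C1 is a bare methylene end. Each partner offers one substituted atom and one unsubstituted atom, so two pairings of the ends are possible.

What does each pairing make? One, called substituted carbon at substituted nitrogen, brings N3 to C9 and N4 to C1: `CS(=O)(=O)[N:3]=[N+:5]=[N-:4].C[C:9]([N+](=O)[O-])=[CH2:1]>>CS(=O)(=O)[N:3]1[N:5]=[N:4][CH2:1][C@:9]1(C)[N+](=O)[O-]`. The other, called substituted carbon at terminal nitrogen, brings N3 to C1 and N4 to C9: `CS(=O)(=O)[N:3]=[N+:5]=[N-:4].C[C:9]([N+](=O)[O-])=[CH2:1]>>CS(=O)(=O)[N:3]1[N:5]=[N:4][C@:9](C)([N+](=O)[O-])[CH2:1]1`. Two new bonds form on either path, N3-C9 and N4-C1 on the one, N3-C1 and N4-C9 on the other. On both, N3-N5 drops to a single bond and C9-C1 drops to a single bond. Each product holds a ring of five atoms, with N3, N5 and N4 in a row beside C1 and C9. C9, with its methyl and nitro groups, is bonded to N3 in the one product and to N4 in the other.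

Which pairing should come with the lower barrier? The forecaster reasoned that both partners were poor in electrons. The forecaster reasoned that the nitro group would drain density from C1 and leave it the electrophilic end of the alkene. The forecaster thought that C9 would behave as the nucleophilic end once a bond stood at C1. It mistook N4 for the nucleophilic end of the azide and N3 for its electrophilic end, whereas in an azide the substituted nitrogen is the nucleophilic end and the terminal nitrogen the electrophilic one. The forecaster expected that N4 would pair with C1 and N3 with C9. The forecaster argued that the rival pairing would put N4, which it had taken for the nucleophilic nitrogen, on the less electrophilic carbon. The forecaster expected that the substituted carbon at substituted nitrogen path would have the lower barrier. It also guessed how wide the gap would be.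

Unless something else is named, an energy here is an electronic energy at ωB97M-V/def2-TZVP on geometries from B3LYP-D3(BJ)/def2-SVP in the gas phase and a barrier is counted from the separated molecules. On the order of the two barriers, the blind forecast that the substituted carbon at substituted nitrogen path would have the lower barrier does not hold: the barrier in electronic energy above the separated molecules at ωB97M-V/def2-TZVP//B3LYP-D3(BJ)/def2-SVP in the gas phase on the substituted carbon at terminal nitrogen path, 18.0 kcal/mol, is lower than that on the substituted carbon at substituted nitrogen path, 20.8 kcal/mol. As for the size of the gap, the blind forecast of 3.0 kcal/mol for the gap by which the substituted carbon at substituted nitrogen path would lie below the other, both barriers taken in electronic energy above the separated molecules at ωB97M-V/def2-TZVP//B3LYP-D3(BJ)/def2-SVP in the gas phase, came out 5.8 kcal/mol too large.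

What do the two transition states look like? By bond order is meant the Wiberg bond order in the IAO basis, by charge the IAO charge, at B3LYP-D3(BJ)/def2-SVP. On both paths the reacting atoms form a ring of five atoms, and the transition state is early in both paths. N3-C9 at the transition state of the substituted carbon at substituted nitrogen path, 2.15 Å, is longer than N4-C1, 1.99 Å. The other path pairs the atoms the other way round, and in its optimised structure N3-C1 at the transition state of the substituted carbon at terminal nitrogen path, 2.04 Å, is shorter than N4-C9, 2.25 Å.

What do the two rings come to once they are closed? The reaction energy in electronic energy between the separate, relaxed molecules of the two sides at ωB97M-V/def2-TZVP//B3LYP-D3(BJ)/def2-SVP in the gas phase on the substituted carbon at substituted nitrogen path, -30.2 kcal/mol, is lower than that on the substituted carbon at terminal nitrogen path, -27.5 kcal/mol.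

Now the two barriers side by side. In the calculation, the barrier in electronic energy above the separated molecules at ωB97M-V/def2-TZVP//B3LYP-D3(BJ)/def2-SVP in the gas phase of the substituted carbon at terminal nitrogen path lies 2.8 kcal/mol below that of the substituted carbon at substituted nitrogen path. The substituted carbon at terminal nitrogen path is favoured over the substituted carbon at substituted nitrogen path, of the paths computed. A second pair of barriers stands beside these: the barrier in electronic energy above the separated molecules at B3LYP-D3(BJ)/def2-SVP in the gas phase on the substituted carbon at terminal nitrogen path, 10.7 kcal/mol, is lower than that on the substituted carbon at substituted nitrogen path, 11.8 kcal/mol.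

Where do the two transition states differ in charge? At the terminal nitrogen, the charge on N4 at the transition state of the substituted carbon at substituted nitrogen path, -0.12 e, and that at the transition state of the substituted carbon at terminal nitrogen path, -0.12 e, are about the same. The alkene carbons of the one path carry a charge of 0.10 e on C9 at the transition state of the substituted carbon at substituted nitrogen path and a charge of -0.27 e on C1. Those of the other path carry a charge of 0.03 e on C9 at the transition state of the substituted carbon at terminal nitrogen path and a charge of -0.22 e on C1. At the sulfonyl-bearing nitrogen, the charge on N3 at the transition state of the substituted carbon at terminal nitrogen path, -0.41 e, is more positive than that at the transition state of the substituted carbon at substituted nitrogen path, -0.47 e.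

Does the charge on N3 at the transition state go along with the barrier here?

In this pair the lower barrier in electronic energy above the separated molecules at ωB97M-V/def2-TZVP//B3LYP-D3(BJ)/def2-SVP in the gas phase goes with the less negative charge on N3 at the transition state.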